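The bonds to be made and broken are read from the labelled reaction `C[C:9](=[O:8])[C:6](c1ccncc1)=[C:10]=[O:7].C[C:1]#[CH:5]>>C[c:9]1[o:8][c:1](C)[cH:5][c:10](=[O:7])[c:6]1-c1ccncc1`. As drawn, from left to right, this step is a [4+2] cycloaddition of an alpha-oxoketene with an alkyne to a 4H-pyran-4-one. Two bonds form, O8-C1 and C10-C5, and no bond breaks; the remaining changes are changes of bond order between atoms that stay joined. In the alpha-oxoketene `C[C:9](=[O:8])[C:6](=[C:10]=[O:7])c1ccncc1`, C6 carries three groups: the acetyl carbon C9, which holds O8 as its carbonyl oxygen and also a methyl group; the ketene carbon C10, which is double-bonded to both C6 and O7; and a pyridine ring, joined through the ring carbon opposite the ring nitrogen. The alkyne `[CH:5]#[C:1]C` is propyne: C1 carries a methyl group, C5 is the terminal carbon and carries a hydrogen, and C1-C5 is the triple bond. The atoms O8, C9, C6 and C10 make up the four-atom chain of the alpha-oxoketene, and its two ends take up the two alkyne carbons: O8 bonds to the methyl-bearing carbon C1, and C10 to the hydrogen-bearing carbon C5. Within that chain the double bonds shift: O8-C9 drops to a single bond, C9-C6 rises to a double bond, and C6-C10 drops to a single bond. C1-C5 drops from a triple to a double bond. The product `C[c:1]1[cH:5][c:10](=[O:7])[c:6](-c2ccncc2)[c:9](C)[o:8]1` holds a new six-membered ring of O8, C1, C5, C10, C6 and C9, with O8 as its sole ring oxygen; C10 now bears O7 as a carbonyl oxygen, C5 a hydrogen, C1 and C9 a methyl group each, and C6 the pyridine ring. Barriers from the separated molecules, in electronic energy, in the gas phase, on geometries optimised at B3LYP-D3(BJ)/def2-SVP. This step's barrier is 20.9 kcal/mol at M06-2X/def2-TZVP and 19.8 kcal/mol at ωB97M-V/def2-TZVP: it moves by -1.1 kcal/mol. The class's own record, 127 steps computed alike: a median move of -1.0 kcal/mol, eight of ten from -1.6 kcal/mol to -0.3 kcal/mol: this step lies inside that span. Add the class's median to a barrier at M06-2X/def2-TZVP: in eight of ten or more of these steps the sum lay within 0.7 kcal/mol of the barrier at ωB97M-V/def2-TZVP; on a next step of the class allow for as much. For this step too the sum came within the allowance: 19.9 kcal/mol, 0.1 kcal/mol from its barrier at ωB97M-V/def2-TZVP; taken as it is, the barrier at M06-2X/def2-TZVP misses that at ωB97M-V/def2-TZVP by 1.1 kcal/mol; this step is one of the 127 steps counted.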